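`C[C:6](=[O:1])[C@H:3](c1cccnc1)[SiH:5](C)C`

Two bonds to watch, Si5-O1 and Si5-C3, in this reaction: `C[C:6](=[O:1])[C@H:3](c1cccnc1)[SiH:5](C)C>>C/[C:6]([O:1][SiH:5](C)C)=[CH:3]/c1cccnc1`. The step drawn here, read from left to right, is a 1,3-shift of a silyl group from carbon to oxygen.

What do you have on the left? A ketone: C6 carries a methyl group, a double bond to O1 and a single bond to C3. And what sits on C3? One hydrogen, a pyridine ring joined through the ring position next but one to nitrogen, and Si5, which itself bears one hydrogen and two methyl groups. With four different partners, C3 is drawn as a stereocentre.

What do you have on the right? A silyl enol ether. Which bond is new? Si5-O1 forms, giving O1 two partners, C6 and Si5. Which bond is gone? Si5-C3 is lost. C6-O1 drops to a single bond, and C3-C6 rises to a double bond. What stands on that double bond? C6 bears the methyl group and O1, while C3 bears its hydrogen and the pyridine ring. As drawn, the ring and the methyl group lie on opposite sides of it, and C3 is a stereocentre no longer.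

By reaction energy is meant the difference between the reactant and the product, each at its lowest located minimum; electronic energies in the gas phase are used throughout; one set of geometries, optimised at B3LYP-D3(BJ)/def2-SVP, serves both levels. At B3LYP-D3(BJ)/def2-SVP this step's reaction energy is -10.6 kcal/mol; at ωB97M-V/def2-TZVP it is -11.5 kcal/mol: a shift of -0.9 kcal/mol. Within the class, over 203 counted steps, the same change of level shifts the reaction energy by -1.8 kcal/mol in the median, by -2.6 kcal/mol to -0.4 kcal/mol in eight of ten; this step is among those counted and lies inside that span. On a further step of the class, the class's rule gives its reaction energy at ωB97M-V/def2-TZVP as the one at B3LYP-D3(BJ)/def2-SVP less 1.8 kcal/mol, usually to within 1.4 kcal/mol (how far the span above reaches from its median); the margin is on the shift between the two levels alone, not on how accurate either level is. For this step the rule yields -10.6 kcal/mol less 1.8 kcal/mol, that is -12.4 kcal/mol; at ωB97M-V/def2-TZVP the calculation gives -11.5 kcal/mol, 0.9 kcal/mol away, inside the margin.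

How often such an estimate holds was counted on some computed cases of the class; for further cases it may hold less often.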